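`C/[N:5]=[N+:1](\C)[N-:4]C(=O)C(F)(F)F.C1CC1[CH:7]=[CH2:9]>>C[N:5]1[N:1](C)[N:4](C(=O)C(F)(F)F)[C@@H:7](C2CC2)[CH2:9]1`

`C/[N:5]=[N+:1](\C)[N-:4]C(=O)C(F)(F)F.C[CH:7]=[CH2:9]>>C[N:5]1[N:1](C)[N:4](C(=O)C(F)(F)F)[C@@H:7](C)[CH2:9]1`

The two reactions shown share their class: either one, taken from left to right as drawn, is a 1,3-dipolar cycloaddition of an azimine to an alkene.

In both the cyclopropyl member and the methyl member, the left-hand side holds the same azimine, `C/[N:5]=[N+:1](\C)[N-:4]C(=O)C(F)(F)F`. It is an open chain of three nitrogen atoms with N1 in the middle: N5 carries a methyl group and is joined to N1 by a double bond, N1 carries a methyl group and a formal positive charge, and N4 carries a formal negative charge and a trifluoroacetyl group. Beside it stands an alkene with the double bond C9-C7: `C1CC1[CH:7]=[CH2:9]` in the cyclopropyl member, `C[CH:7]=[CH2:9]` in the methyl member. The right-hand side of each reaction is one neutral molecule, `C[N:5]1[N:1](C)[N:4](C(=O)C(F)(F)F)[C@@H:7](C2CC2)[CH2:9]1` in the cyclopropyl member and `C[N:5]1[N:1](C)[N:4](C(=O)C(F)(F)F)[C@@H:7](C)[CH2:9]1` in the methyl member, built on a five-membered ring of N5, N1, N4, C7 and C9. In both reactions, two bonds form: N5-C9 and N4-C7. N5-N1 drops to a single bond, C9-C7 drops to a single bond, and the formal charges are gone. The one group that is changed stands on C7: a cyclopropyl group in the cyclopropyl member, a methyl group in the methyl member. On the left-hand side it sits on an alkene carbon; on the right-hand side, on the ring carbon bonded to N4 and C9. On both sides, then, it stands directly on an atom whose bonds change.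

A difference of 1.0 kcal/mol or less is too close to call; above that, the lower reaction energy is the more negative or less positive one; only the medium changes; the reaction energies stay electronic and at B3LYP-D3(BJ)/def2-SVP; in the solvent model no structure is relaxed again: reactants and products stand as optimised in the gas phase; right-hand side less left-hand side, taken between the separate, relaxed molecules of the two sides: that is either member's reaction energy.

For the reaction energy in the gas phase the calculation returns -47.2 kcal/mol for the cyclopropyl member and -49.9 kcal/mol for the methyl member: a difference of 2.7 kcal/mol, and the methyl member lies lower.

In a conductor-like polarizable continuum model of acetonitrile the reaction energy of the cyclopropyl member is -40.5 kcal/mol and that of the methyl member -43.1 kcal/mol; the methyl member's reaction energy is the lower of the two, by 2.6 kcal/mol.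

Subtracting the cyclopropyl member's reaction energy from the methyl member's gives the energy of a formal exchange: the methyl member's reaction forwards, the cyclopropyl member's backwards.

Between the gas phase and the conductor-like model of acetonitrile the shifts in reaction energy are +6.7 kcal/mol for the cyclopropyl member, +6.8 kcal/mol for the methyl member: the difference goes from -2.7 kcal/mol to -2.6 kcal/mol, a change of 0.1 kcal/mol.

For this class the count runs over 300 pairs, which draw on 222 reactions: the median shift of a reaction energy is 6.1 kcal/mol in size, the median change of a difference 1.0 kcal/mol; eight in ten differences change by 1.8 kcal/mol or less; a lower member is named in the gas phase in 235 pairs; in the conductor-like model of acetonitrile that member stays lower in 204, gives way in 1, and the call is too close in 30; the pairs counted for the class include this pair.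

In the case of one more pair from this class, the difference in the conductor-like model of acetonitrile can be put equal to the one in the gas phase, a rule that is off by 1.8 kcal/mol or less eight times out of ten; of the 235 ranked pairs the ranking survives in 204; a difference changes by 1.0 kcal/mol in the median, a reaction energy on its own shifts by 6.1 kcal/mol: at least twice as much; agreement between the two settings is counted; the accuracy of the continuum model is a separate matter.

Carried over unchanged, this pair's difference would be off by 0.1 kcal/mol, within the 1.8 kcal/mol allowed; in the gas phase as in the conductor-like model of acetonitrile, the lower reaction energy belongs to the methyl member.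

How often such an estimate holds was counted on some computed cases of the class; for further cases it may hold less often.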